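Bonds to make and to break, by label, from the reaction as drawn: `C1C[C:7]([CH:5]=[CH2:6])=[CH:2]C1.O=[N+]([O-])[CH:1]=[CH2:4]>>O=[N+]([O-])[C@@H:1]1[C@H:2]2CCC[C:7]2=[CH:5][CH2:6][CH2:4]1`. As drawn, from left to right, this step is a Diels-Alder reaction.

Two bonds form: C6-C4 and C2-C1. Nothing breaks outright, so the rest is bookkeeping on the pi bonds. C6-C5 drops to a single bond. C7-C2 drops to a single bond. C4-C1 drops to a single bond. C5-C7 rises to a double bond.

Now who is who. The diene is `C1C[C:7]([CH:5]=[CH2:6])=[CH:2]C1`, vinylcyclopentene: a five-membered carbon ring with a vinyl group on C7. Its four carbons run C6, C5, C7, C2. C6 is the methylene end of the vinyl group, and C5 carries one hydrogen. C7 is a ring carbon with no hydrogen, and C2 is the ring's other alkene carbon, with one hydrogen. The other three ring carbons are methylene groups.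

The partner is `O=[N+]([O-])[CH:1]=[CH2:4]`, nitroethene. C1 bears the nitro group and one hydrogen, and C4 is a methylene end. As drawn, the nitro nitrogen has a formal plus charge and one of its oxygens a formal minus charge. The nitro group's own bonds stay as drawn.

Note the pairing: methylene end C6 joins methylene end C4, and ring carbon C2 joins the nitro-bearing C1. At the saddle point the reacting atoms C1, C2, C7, C5, C6 and C4 form a ring of six atoms, and the transition state is exo.

The product is `O=[N+]([O-])[C@@H:1]1[C@H:2]2CCC[C:7]2=[CH:5][CH2:6][CH2:4]1`. What's new is a six-membered carbon ring fused to the five-membered ring at C2 and C7. C1 is now a ring carbon bearing the nitro group and one hydrogen, C2 is a fusion carbon with one hydrogen, and both are stereocentres as drawn.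

On geometries from B3LYP-D3(BJ)/def2-SVP throughout: electronic energies in the gas phase, with barriers from the separated molecules. Between M06-2X/def2-TZVP and ωB97M-V/def2-TZVP this step's barrier moves by +1.3 kcal/mol: from 12.1 kcal/mol to 13.4 kcal/mol. The class's own record, 3,831 steps computed alike: a median move of +0.7 kcal/mol, eight of ten from -0.2 kcal/mol to +1.2 kcal/mol: this step lies over the upper end of that span. What to allow for on a next step of this class computed alike: 0.9 kcal/mol around the barrier at M06-2X/def2-TZVP with the class's median added, as in eight of ten or more of these steps. For this step the sum is 12.8 kcal/mol and the barrier at ωB97M-V/def2-TZVP 13.4 kcal/mol: 0.6 kcal/mol apart, within the allowance.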